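I start with the drawing: `O=C1CC[N+:6](=[CH2:2])[N-:8]1.CCC[CH:3]=[CH2:9]>>CCC[C@H:3]1[CH2:2][N:6]2CCC(=O)[N:8]2[CH2:9]1`. Partner A is `[CH2:2]=[N+:6]1CCC(=O)[N-:8]1`, which bears C2, N6 and N8, and partner B is `[CH2:9]=[CH:3]CCC`, which bears C3 and C9. I look at partner A first. C2 is a bare methylene end, double-bonded to N6. N6 carries the formal plus charge, and N8 beside it carries the formal minus charge. Both nitrogens sit in a five-membered ring. N8 is bonded to the carbonyl carbon of that ring, and N6 is bonded to a ring methylene. Now partner B. C3 bears a propyl group, and C9 is a bare methylene end. That settles the groups.

The step drawn here, read from left to right, is a 1,3-dipolar cycloaddition of an azomethine imine to an alkene.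

Two bonds form: C2-C3 and N8-C9. C2-N6 drops to a single bond. C3-C9 drops to a single bond. The transition state I follow is the endo one.

Here is what a forecaster expected from these structures alone. The forecaster reasoned that C2 would be the most electrophilic site and would engage the alkene pi bond hardest. The forecaster reasoned that N8 would be a softer and later partner, since its lone pair should be partly shared with the carbonyl group. It concluded that C2-C3 would be further along than N8-C9 at the transition state. It expected the N8-C9 contact to be longer than the C2-C3 contact. The forecaster reasoned that an unactivated alkene would give poor orbital overlap with a stabilised cyclic dipole. Bringing two molecules together should also cost entropy. Both should push the free-energy barrier up.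

Now the saddle point itself. The optimised structure has 2.15 Å for C2-C3 and 2.25 Å for N8-C9 at the transition state. The forecast of 2.25 Å for C2-C3 turned out 0.10 Å too long, which counts as a hit. The forecast of 2.45 Å for N8-C9 turned out 0.20 Å too long. I want a scale for those two contacts. The finished ring supplies it, with C2-C3 measuring 1.55 Å at the product end of the path beside N8-C9 measuring 1.44 Å.

For how far each bond has come I turn to bond orders. Charges are IAO charges and bond orders are Wiberg bond orders in the IAO basis, at B3LYP-D3(BJ)/def2-SVP. C2-C3 has made 41% of its change in bond order at the transition state. N8-C9 has made 31% of its change in bond order. That brings me to the sequence of the two bonds. The blind forecast that C2-C3 would be further along than N8-C9 at the transition state has the numbers leaning in its favour: they put C2-C3 ahead, though not by enough on every measure for a firm call. I commit to the overall position instead: on average the two forming bonds stand at 36% of their change in bond order at the transition state, and the transition state is early. What of the two drawn double bonds? I find a C2-N6 bond order of 1.35 at the transition state and a C3-C9 bond order of 1.52. The path runs in one stage, with a synchronicity of 0.87 at the transition state.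

Now the height of the step. The level is ωB97M-V/def2-TZVP//B3LYP-D3(BJ)/def2-SVP in the gas phase, the energies are given in free energy (harmonic, 1 M) and a barrier is counted from the separated molecules, unless something else is named. The calculation gives a barrier of 24.9 kcal/mol above the separated molecules, in free energy (harmonic, 1 M) at ωB97M-V/def2-TZVP//B3LYP-D3(BJ)/def2-SVP in the gas phase. The blind forecast of 26.0 kcal/mol for the barrier in free energy (harmonic, 1 M) above the separated molecules at ωB97M-V/def2-TZVP//B3LYP-D3(BJ)/def2-SVP in the gas phase turned out 1.1 kcal/mol too high, which counts as a hit.

I turn to electronic energy and ask what it costs to bend each partner into shape. The electronic distortion energy of partner B at B3LYP-D3(BJ)/def2-SVP in the gas phase, 8.9 kcal/mol, is smaller than that of partner A, 14.0 kcal/mol. The balance against the contact between the partners comes next. The 14.0 kcal/mol of electronic energy to distort partner A, the 8.9 kcal/mol of electronic energy to distort partner B and the electronic interaction energy of -15.7 kcal/mol between them add up to the barrier of 7.2 kcal/mol in electronic energy above the separated molecules at B3LYP-D3(BJ)/def2-SVP in the gas phase.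

Where does the step end? It ends at a reaction energy of -28.3 kcal/mol between the separate, relaxed molecules of the two sides, in free energy (harmonic, 1 M) at ωB97M-V/def2-TZVP//B3LYP-D3(BJ)/def2-SVP in the gas phase.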